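`O/[CH:6]=[CH:1]\O.C/[N:7]=[CH:2]/N`

Four atoms make up the ring at the saddle point of this step: C1, C6, C2 and N7. The step as drawn is `O/[CH:6]=[CH:1]\O.C/[N:7]=[CH:2]/N>>C[N:7]1[C@H:1](O)[C@H:6](O)[C@H:2]1N`.

Note to self: read the structures before touching any energy. In `O/[CH:6]=[CH:1]\O` the carbons C1 and C6 are joined by a double bond, and each carries a hydroxyl group. In `C/[N:7]=[CH:2]/N` the double bond runs between N7 and C2; N7 carries a methyl group and C2 carries an amino group. In the product `C[N:7]1[C@H:2](N)[C@@H:6](O)[C@H:1]1O` those groups all stay where they were. Two bonds form, C2-C6 and N7-C1. C1-C6 drops to a single bond, and C2-N7 drops to a single bond. C1 ends up bonded to N7 and C6 ends up bonded to C2, so each carbon of the old carbon-carbon double bond has a new neighbour.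

The saddle point and the minima on both sides were optimised at B3LYP-D3(BJ)/def2-SVP. Every other level in these notes is a single point on those geometries, with nothing reoptimised. What I want to remember from this step is how far one barrier differs from level to level. How high is it at each level? Which way does each single point shift it, and by how much?

Energies are given in electronic energy at B3LYP-D3(BJ)/def2-SVP in the gas phase, unless something else is named, and a barrier is counted from the separated molecules.

Shifts come first, one level at a time. Take the level with the same basis set to begin with. Going from B3LYP-D3(BJ)/def2-SVP to B3LYP/def2-SVP//B3LYP-D3(BJ)/def2-SVP, in electronic energy in the gas phase, raises the barrier, counted from the separated molecules, by 6.7 kcal/mol. Now the two levels with the other basis set, one functional after the other. Going from B3LYP-D3(BJ)/def2-SVP to M06-2X/def2-TZVP//B3LYP-D3(BJ)/def2-SVP, in electronic energy in the gas phase, raises the barrier, counted from the separated molecules, by 4.4 kcal/mol. And for the third single point, going from B3LYP-D3(BJ)/def2-SVP to ωB97M-V/def2-TZVP//B3LYP-D3(BJ)/def2-SVP, in electronic energy in the gas phase, raises the barrier, counted from the separated molecules, by 4.2 kcal/mol.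

Now the barriers themselves, in the same order, with the geometry's own level at the head. My reference figure is a 59.1 kcal/mol barrier in electronic energy above the separated molecules at B3LYP-D3(BJ)/def2-SVP in the gas phase. The first single point gives a 65.8 kcal/mol barrier in electronic energy above the separated molecules at B3LYP/def2-SVP//B3LYP-D3(BJ)/def2-SVP in the gas phase. The second single point gives a 63.5 kcal/mol barrier in electronic energy above the separated molecules at M06-2X/def2-TZVP//B3LYP-D3(BJ)/def2-SVP in the gas phase. The third single point comes to a 63.3 kcal/mol barrier in electronic energy above the separated molecules at ωB97M-V/def2-TZVP//B3LYP-D3(BJ)/def2-SVP in the gas phase.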